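`C=C[N:7]=[N+:6]=[N-:1].CC/[CH:2]=[CH:8]/C`

I start with the ring in which the bonds change. It has five atoms: N7, N6, N1, C8 and C2. The reaction as drawn is `C=C[N:7]=[N+:6]=[N-:1].CC/[CH:2]=[CH:8]/C>>C=C[N:7]1[N:6]=[N:1][C@@H:8](C)[C@@H:2]1CC`. The step drawn here, read from left to right, is a 1,3-dipolar cycloaddition of an azide to an alkene.

I read the left side atom by atom. The azide is a chain of three nitrogens, N7, N6 and N1. N7 carries the vinyl group. N6 bears the formal plus charge. N1 is the terminal atom and bears the formal minus charge. The alkene is drawn trans. C2 carries the ethyl group and C8 carries the methyl group.

Now the right side. I trace the new ring: N7 to N6, N6 to N1, N1 to C8, C8 to C2, C2 back to N7. It holds three nitrogens and two carbons. No atom has a formal charge there. The vinyl group is on N7 on both sides. C2 and C8 are stereocentres, and each keeps its one hydrogen. The drawing joins N6 and N1 by a double bond on both sides.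

So two bonds form: N7-C2 and N1-C8. N7-N6 drops to a single bond. C2-C8 drops to a single bond. I commit to that map of the atoms and move on.

I want energies and bond orders next. The level is B3LYP-D3(BJ)/def2-SVP in the gas phase, the energies are given in electronic energy and a barrier is counted from the complex of the two partners, unless something else is named. Charges are IAO charges and bond orders are Wiberg bond orders in the IAO basis. The path runs in one stage.

Where does the transition state lie? The transition state comes at 43% of the stretch of the path in which the bonds change. How far have the bond changes come there? Judged by how far the bond changes have come at the transition state, 34% on average (under 40% early, over 60% late), the transition state is early; the per cent of the stretch says where it lies on the way, which is another measure. How high is the climb to it? The calculation gives a barrier of 18.5 kcal/mol in electronic energy above the complex of the two partners at B3LYP-D3(BJ)/def2-SVP in the gas phase. Beside it I place a barrier of 24.2 kcal/mol in electronic energy above the complex of the two partners at ωB97M-V/def2-TZVP//B3LYP-D3(BJ)/def2-SVP in the gas phase.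

Now I look at the two new bonds, N7-C2 and N1-C8. Once 49% of the stretch of the path in which the bonds change lies behind, the electronic energy at B3LYP-D3(BJ)/def2-SVP in the gas phase has come to 18.2 kcal/mol above the complex of the two partners; N7-C2 measures 2.14 Å (bond order 0.36), N1-C8 measures 2.06 Å (0.44). I stay with the same four atoms, N7, C2, N1 and C8, at the next point. Once 100% of that stretch lies behind, the energy has come to -14.3 kcal/mol; N7-C2 measures 1.61 Å (bond order 0.88), N1-C8 measures 1.52 Å (0.95). From the point at 100% of that stretch the energy has 10.0 kcal/mol yet to fall to the minimum at the product end of the path. The step has a reaction energy of -24.3 kcal/mol in electronic energy between the minima at the two ends of the path at B3LYP-D3(BJ)/def2-SVP in the gas phase.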